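What path does the exchange `C[C@@H:4]([O:2]O)[C@@H:5](C)[C:1](=O)O>>C[C@H:4]([C:1](=O)O)[C@H:5](C)[O:2]O` follow, and how high is its barrier?

C4 carries a methyl group and the hydroperoxy group, and O2 is the inner oxygen of that group. Its neighbour C5 carries a methyl group and the carboxyl group, and C1 is the carbon of that group. In the drawn product the two groups have traded places: the carboxyl group stands on C4 and the hydroperoxy group on C5, while each carbon keeps its methyl group. Two bonds break, C5-C1 and C4-O2. Two bonds form, C4-C1 and C5-O2. C1, C4, C5 and O2 make a ring of four atoms at the transition state.

From the structures one would expect the two ends of the path to lie close in energy, and the transition state should then sit central on the path. The forecaster reasoned that the lone pairs of O2 would let it lean toward C5 early. It expected C1 to have no lone pair to offer, so that C5-C1 would need to stretch before any C4-C1 bonding appeared. The forecaster concluded that C5-O2 would change before C5-C1, with the carboxyl carbon sliding across only afterwards. It reasoned that the path would run in two stages through a single saddle point. The barrier should be governed by the carboxyl migration, and the forecaster thought the hydroperoxy oxygen would ease it somewhat.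

Now the path itself, from the reactant end. Energies are given in electronic energy at B3LYP-D3(BJ)/def2-SVP in the gas phase, unless something else is named, and a barrier is counted from the minimum at the reactant end of the path. Bond orders are Wiberg bond orders in the IAO basis and charges are IAO charges.

Start with C5-C1 and C4-O2, the two bonds that break. 4% into the stretch of the path in which the bonds change, the electronic energy at B3LYP-D3(BJ)/def2-SVP in the gas phase stands at 30.4 kcal/mol above the minimum at the reactant end of the path; C4-C1 is 2.43 Å long (bond order 0.02), C5-O2 is 2.43 Å long (0.01), C5-C1 is 1.67 Å long (0.87), C4-O2 is 1.76 Å long (0.78).

Where does the transition state lie? The transition state lies at 50% of the stretch of the path in which the bonds change. The blind forecast that the transition state would be central holds: the four forming and breaking bonds have made 50% of their change in bond order at the transition state, on average: by that measure (under 40% early, over 60% late) it is central; where it lies on the way, in per cent of the stretch, is another measure.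

How high is the barrier? The climb comes out as a 95.7 kcal/mol barrier in electronic energy above the minimum at the reactant end of the path at ωB97M-V/def2-TZVP//B3LYP-D3(BJ)/def2-SVP in the gas phase. Beside it stands an 89.9 kcal/mol barrier in electronic energy above the minimum at the reactant end of the path at B3LYP-D3(BJ)/def2-SVP in the gas phase. The blind forecast of 48.0 kcal/mol for the barrier in electronic energy above the minimum at the reactant end of the path at B3LYP-D3(BJ)/def2-SVP in the gas phase came out 41.9 kcal/mol too low.

Do the four bonds change together or one after the other? Along the path C4-O2 changes before C4-C1, and along the path C5-O2 lags behind C4-O2. C4-O2 is half changed at 36% of the stretch of the path in which the bonds change, and C5-C1 is half changed at 41% of that stretch. C4-C1 is half changed at 59% of that stretch, and C5-O2 is half changed at 64% of that stretch. On C5, the blind forecast that C5-O2 would change before C5-C1 along the path does not hold: along the path C5-O2 lags behind C5-C1. The forecast that the path would run in two stages does not hold: the path runs in one stage.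

Turn to C4-C1 and C5-O2, the two bonds that form. 96% into the stretch of the path in which the bonds change, the electronic energy at B3LYP-D3(BJ)/def2-SVP in the gas phase stands at 30.3 kcal/mol above the minimum at the reactant end of the path; C4-C1 is 1.67 Å long (bond order 0.87), C5-O2 is 1.75 Å long (0.78), C5-C1 is 2.43 Å long (0.02), C4-O2 is 2.43 Å long (0.01).

The point at 96% of that stretch is not the path's end: its energy stands 30.3 kcal/mol above the minimum at the product end of the path. The calculation gives a 0.0 kcal/mol reaction energy in electronic energy between the minima at the two ends of the path at B3LYP-D3(BJ)/def2-SVP in the gas phase.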